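On seeing the two structures, the forecaster thought of a conjugated chain of four atoms in one molecule and a carbonyl group in the other. Here is the step as drawn: `FC(F)(F)[C:3]([CH:8]=[C:5]=[O:1])=[O:10].C[Si](C)(C)C[CH:4]=[O:2]>>C[Si](C)(C)C[C@@H:4]1[O:10][C:3](C(F)(F)F)=[CH:8][C:5](=[O:1])[O:2]1`. As drawn, from left to right, this step is a [4+2] cycloaddition of an alpha-oxoketene with a carbonyl compound to a 1,3-dioxin-4-one. Partner A is `[O:1]=[C:5]=[CH:8][C:3](=[O:10])C(F)(F)F`, which bears O1, C3, C5, C8 and O10, and partner B is `C[Si](C)(C)C[CH:4]=[O:2]`, which bears O2 and C4.

Read the labels with me. In partner A, O10 is the ketone oxygen on C3, and C3 also carries the trifluoromethyl group. C3 is joined to C8, C8 is joined to C5, and C5 is the ketene carbon that bears O1. In partner B, C4 and O2 make up the aldehyde carbonyl, and C4 carries the silylmethyl group. Two bonds form, O10-C4 and C5-O2. In the drawn product, C3-C8 rises to a double bond, while O10-C3, C8-C5 and C4-O2 each drop to a single bond. The product holds a six-membered ring.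

So what would you have said with nothing but this drawing? The forecaster reasoned that C5 should be strongly electrophilic. It expected the trifluoromethyl group to make partner A still poorer in electrons, and it judged that O10 would stay a competent nucleophile. In partner B, O2 should be the nucleophilic end and C4 the electrophilic end. The forecaster concluded that the strongest contact would be O2 attacking C5 in the plane of the ketene. It expected the C5-O2 bond to be well advanced at the saddle point and the O10-C4 bond to be still long. Both distances should stay far from their product values, so the saddle point should sit early on the path. The forecaster argued that a lone pair delivered in that plane should make for an easy approach, and that the electrophilic ketene should keep the barrier low. It guessed one number for the barrier and one length for each forming bond.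

Now turn to the calculation, and start with the geometry. How long are the forming bonds at the saddle point? The optimised structure has O10-C4 at 2.50 Å at the transition state. The forecast of 2.30 Å for O10-C4 came out 0.20 Å too short. The other forming bond comes in with C5-O2 at 2.03 Å. The forecast of 1.85 Å for C5-O2 came out 0.18 Å too short. For comparison, the closed ring has O10-C4 at 1.44 Å at the product end of the path and C5-O2 at 1.38 Å.

How high is the climb? One convention comes ahead of the number: the level is ωB97M-V/def2-TZVP//B3LYP-D3(BJ)/def2-SVP in the gas phase and the energies are given in free energy (low modes after Grimme, 1 atm), unless something else is named; a barrier is counted from the complex of the two partners. The calculation gives a barrier of 8.7 kcal/mol in free energy (low modes after Grimme, 1 atm) above the complex of the two partners at ωB97M-V/def2-TZVP//B3LYP-D3(BJ)/def2-SVP in the gas phase. The blind forecast of 14.0 kcal/mol for the barrier in free energy (low modes after Grimme, 1 atm) above the complex of the two partners at ωB97M-V/def2-TZVP//B3LYP-D3(BJ)/def2-SVP in the gas phase came out 5.3 kcal/mol too high. The step as a whole comes to a -15.6 kcal/mol reaction energy in free energy (low modes after Grimme, 1 atm) between the minima at the two ends of the path at ωB97M-V/def2-TZVP//B3LYP-D3(BJ)/def2-SVP in the gas phase.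

What do the two molecules spend on reaching the saddle point? The electronic distortion energy of partner B at B3LYP-D3(BJ)/def2-SVP in the gas phase, 1.0 kcal/mol, is smaller than that of partner A, 12.2 kcal/mol. Set against that stands an electronic interaction energy of -18.7 kcal/mol between the two distorted partners at the transition state at B3LYP-D3(BJ)/def2-SVP in the gas phase.

Which pair of orbitals lies closer? The gap from the HOMO of partner B to the LUMO of partner A at B3LYP-D3(BJ)/def2-SVP, 4.5 eV, is smaller than the gap from the HOMO of partner A to the LUMO of partner B at B3LYP-D3(BJ)/def2-SVP, 7.3 eV. And which way does charge travel? Charges are IAO charges and bond orders are Wiberg bond orders in the IAO basis, at B3LYP-D3(BJ)/def2-SVP. Partner B has given up 0.18 e of charge at the transition state, and partner A has taken up 0.18 e of charge at the transition state.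

Last question: how far have the bonds come? You find an O10-C4 bond order of 0.05 at the transition state and a C5-O2 bond order of 0.25. Inside partner A, the computed structure has a C3-C8 bond order of 1.19, an O10-C3 bond order of 1.71 and a C8-C5 bond order of 1.46. O10-C4 has covered 5% of the way to its product bond order, and C5-O2 has covered 24% of the way to its product bond order. On average the two forming bonds stand at 15% of their change in bond order. The blind forecast that the transition state would be early holds: the saddle point is early.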